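Ring first. In `CCC[S@:1](=[O:8])[S:6][CH2:2]c1ccccc1>>CCC[S:1][OH:8].c1ccc([CH:2]=[S:6])cc1` the reacting atoms at the saddle point form a ring of five atoms: C2, S6, S1, O8 and H2. Walk round it on the drawing. C2 carries the phenyl ring and H2, and it is bonded to S6. S6 links over to S1, and S1 carries the propyl group and the doubly bonded O8. Now hold the two sides against each other. H2-C2 breaks, S6-S1 breaks, and H2-O8 forms. C2-S6 rises to a double bond and S1-O8 drops to a single bond. So the hydrogen ends up on oxygen, the propyl sulfur keeps that oxygen, and the other sulfur stays with the carbon. One molecule gives two: `CCCSO` and `S=Cc1ccccc1`.

The step drawn here, read from left to right, is a syn elimination of a thiosulfinate over five centres, giving a thiocarbonyl compound and a sulfenic acid.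

The geometries come from one optimisation: the saddle point and the minima on both sides were optimised at B3LYP-D3(BJ)/def2-SVP. Every other level in these notes is a single point on those geometries. Open questions for the reread: how high is this saddle point above the reactant, how far does that number differ from level to level, and what does each level give for the reaction energy?

Unless something else is named, barriers are counted from the reactant at its lowest located minimum and given in electronic energy, in the gas phase, at B3LYP-D3(BJ)/def2-SVP. For this step the optimisation level gives a 15.7 kcal/mol barrier at B3LYP-D3(BJ)/def2-SVP in the gas phase, in electronic energy, above the reactant at its lowest located minimum. The two sides are set apart by a reaction energy of 13.0 kcal/mol at B3LYP-D3(BJ)/def2-SVP in the gas phase, in electronic energy, between the separate, relaxed molecules of the two sides. Those are my reference points for the shifts below.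

On to the single points. The first of them has a 20.1 kcal/mol barrier at B3LYP-D3(BJ)/6-31G(d)//B3LYP-D3(BJ)/def2-SVP in the gas phase, in electronic energy, above the reactant at its lowest located minimum. For the two sides it has a reaction energy of 15.4 kcal/mol at B3LYP-D3(BJ)/6-31G(d)//B3LYP-D3(BJ)/def2-SVP in the gas phase, in electronic energy, between the separate, relaxed molecules of the two sides. Set against B3LYP-D3(BJ)/def2-SVP, B3LYP-D3(BJ)/6-31G(d)//B3LYP-D3(BJ)/def2-SVP raises the barrier, counted from the reactant at its lowest located minimum, by 4.4 kcal/mol; both barriers are in electronic energy in the gas phase.

Two single points remain. At the first of these the step comes out with a 20.4 kcal/mol barrier at M06-2X/6-311+G(d,p)//B3LYP-D3(BJ)/def2-SVP in the gas phase, in electronic energy, above the reactant at its lowest located minimum. Its two sides are set apart by a reaction energy of 8.9 kcal/mol at M06-2X/6-311+G(d,p)//B3LYP-D3(BJ)/def2-SVP in the gas phase, in electronic energy, between the separate, relaxed molecules of the two sides. Set against B3LYP-D3(BJ)/def2-SVP, M06-2X/6-311+G(d,p)//B3LYP-D3(BJ)/def2-SVP raises the barrier, counted from the reactant at its lowest located minimum, by 4.7 kcal/mol; both barriers are in electronic energy in the gas phase.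

The remaining single point gives a 26.6 kcal/mol barrier at ωB97M-V/def2-TZVP//B3LYP-D3(BJ)/def2-SVP in the gas phase, in electronic energy, above the reactant at its lowest located minimum. For the two sides it has a reaction energy of 19.1 kcal/mol at ωB97M-V/def2-TZVP//B3LYP-D3(BJ)/def2-SVP in the gas phase, in electronic energy, between the separate, relaxed molecules of the two sides. Set against B3LYP-D3(BJ)/def2-SVP, ωB97M-V/def2-TZVP//B3LYP-D3(BJ)/def2-SVP raises the barrier, counted from the reactant at its lowest located minimum, by 10.9 kcal/mol; both barriers are in electronic energy in the gas phase.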